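For the step `CC(=O)[C@@H:2]([CH2:9]c1ccccc1)[O:3][CH:8]=[O:4]>>CC(=O)/[CH:2]=[CH:9]\c1ccccc1.[O:3]=[CH:8][OH:4]`, which bonds between the named atoms have to be made and broken, and what barrier does it carry? The step drawn here, read from left to right, is an ester pyrolysis (syn elimination of an acid from a carboxylic or carbonic ester).

H9-O4 is the one bond that forms; H9-C9 and C2-O3 are the two that break. Three other bonds change their order: C9-C2 rises to a double bond, O3-C8 rises to a double bond, and C8-O4 drops to a single bond.

The reactant `CC(=O)[C@@H:2]([CH2:9]c1ccccc1)[O:3][CH:8]=[O:4]` is a formate ester of a hydroxy ketone. Its carbon C2 is the one stereocentre as drawn and bears one hydrogen, the acetyl group, the ester oxygen O3 and the methylene carbon C9. The carbonyl carbon of the acetyl group is unlabelled and stands directly on C2. C9 bears the phenyl group and two hydrogens, and H9 is one of these two. O3 links C2 to the formyl carbon C8, which bears one hydrogen and the carbonyl oxygen O4. At the saddle point the reacting atoms C2, C9, H9, O4, C8 and O3 form a ring of six atoms.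

Two molecules come out. `CC(=O)/[CH:2]=[CH:9]\c1ccccc1` is an enone with a new double bond between C2 and C9: C2 now bears the acetyl group and one hydrogen, C9 the phenyl group and one hydrogen, and the acetyl and phenyl groups stand cis as drawn. `[O:3]=[CH:8][OH:4]` is formic acid, with O3 now the carbonyl oxygen on C8 and O4 now bearing the former H9.

Barriers from the reactant at its lowest located minimum, in electronic energy, in the gas phase, on geometries optimised at B3LYP-D3(BJ)/def2-SVP. 51.2 kcal/mol at B3LYP/def2-SVP, 51.1 kcal/mol at B3LYP-D3(BJ)/def2-SVP: this step's barrier moves by -0.1 kcal/mol between the two. Of its class 151 steps are computed alike: for them that move has a median of -0.2 kcal/mol, and eight of ten lie between -1.1 kcal/mol and +0.7 kcal/mol: this step lies inside that span. Between B3LYP/def2-SVP and B3LYP-D3(BJ)/def2-SVP the class's median move is small, -0.2 kcal/mol: on a next step of this class computed alike it is the allowance that counts: 0.9 kcal/mol around the barrier at B3LYP/def2-SVP with the median added, as in eight of ten or more of these steps. This step's own sum, 51.0 kcal/mol, misses its barrier at B3LYP-D3(BJ)/def2-SVP by 0.1 kcal/mol: within the allowance; without the median added the miss is 0.1 kcal/mol; this step is one of the 151 steps counted.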